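What sits on the reacting atoms in `Cl[C:1]([CH:8]=[CH2:6])=[CH2:9].Fc1cccc(C[CH:7]=[O:5])c1>>Fc1cccc(C[C@H:7]2[CH2:6][CH:8]=[C:1](Cl)[CH2:9][O:5]2)c1`? In `[CH2:6]=[CH:8][C:1](=[CH2:9])Cl` the chlorine stands on C1, next to the terminal methylene C9, while C8 carries a hydrogen and is joined to the other terminal methylene, C6. In `[O:5]=[CH:7]Cc1cccc(F)c1` the aldehyde carbon C7 bears a hydrogen and a methylene group, and that methylene links it to a fluorinated benzene ring.

Which bonds change? C6-C7 forms and C9-O5 forms. C7-O5 drops to a single bond, C6-C8 drops to a single bond, C1-C9 drops to a single bond, and C8-C1 rises to a double bond. The product `Fc1cccc(C[C@H:7]2[CH2:6][CH:8]=[C:1](Cl)[CH2:9][O:5]2)c1` has a ring of six atoms, with the chlorine still on C1. The step drawn here, read from left to right, is a hetero-Diels-Alder reaction of a diene with a heterodienophile. The saddle point in the calculation is endo, and its reacting atoms form a ring of six.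

What would one guess from these structures? The forecaster reasoned that a carbonyl group should be a poorer partner than an alkene because its double bond is strong and polarized. It reasoned that this aldehyde carried no activating group and that the chlorine would give no help. It also expected some cost in bringing the diene into its s-cis form. For the overall energy change, the forecaster reasoned that turning a carbon-oxygen pi bond into a sigma bond should be favourable. It thought the strong carbonyl pi bond would take something off the energy released.

How high is the saddle point? Here the level is ωB97M-V/def2-TZVP//B3LYP-D3(BJ)/def2-SVP in the gas phase, energies are told in electronic energy and a barrier is measured from the separated molecules, save where something else is named. The calculation arrives at a barrier that comes to 25.1 kcal/mol in electronic energy above the separated molecules at ωB97M-V/def2-TZVP//B3LYP-D3(BJ)/def2-SVP in the gas phase. The blind forecast of 28.0 kcal/mol for the barrier in electronic energy above the separated molecules at ωB97M-V/def2-TZVP//B3LYP-D3(BJ)/def2-SVP in the gas phase turned out 2.9 kcal/mol too high.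

What happens to that figure as the kind of energy changes? Adding zero-point energy leaves a barrier that comes to 27.3 kcal/mol in electronic energy with zero-point energy above the separated molecules at ωB97M-V/def2-TZVP//B3LYP-D3(BJ)/def2-SVP in the gas phase. The enthalpy of activation is the heat taken up at constant pressure in going from the separated molecules to the saddle point, with vibrational and thermal terms included. Enthalpy gives a barrier that comes to 26.3 kcal/mol in enthalpy above the separated molecules at ωB97M-V/def2-TZVP//B3LYP-D3(BJ)/def2-SVP in the gas phase.

Passing to free energy, the step faces a barrier that comes to 42.0 kcal/mol in free energy (harmonic, 1 atm) above the separated molecules at ωB97M-V/def2-TZVP//B3LYP-D3(BJ)/def2-SVP in the gas phase. On the geometry level itself, at B3LYP-D3(BJ)/def2-SVP in the gas phase, free energy (harmonic, 1 atm) in place of electronic energy raises the barrier, counted from the separated molecules, by 16.9 kcal/mol. Treating the low modes differently brings a barrier that comes to 42.3 kcal/mol in free energy (low modes after Grimme, 1 atm) above the separated molecules at ωB97M-V/def2-TZVP//B3LYP-D3(BJ)/def2-SVP in the gas phase. Changing the standard state, with harmonic modes, yields a barrier that comes to 40.1 kcal/mol in free energy (harmonic, 1 M) above the separated molecules at ωB97M-V/def2-TZVP//B3LYP-D3(BJ)/def2-SVP in the gas phase. With both changes the step has a barrier that comes to 40.4 kcal/mol in free energy (low modes after Grimme, 1 M) above the separated molecules at ωB97M-V/def2-TZVP//B3LYP-D3(BJ)/def2-SVP in the gas phase.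

Where does the step lead? The path shows a -20.8 kcal/mol reaction energy in electronic energy between the minima at the two ends of the path at B3LYP-D3(BJ)/def2-SVP in the gas phase. The single-point energies give a -21.4 kcal/mol reaction energy in electronic energy between the minima at the two ends of the path at ωB97M-V/def2-TZVP//B3LYP-D3(BJ)/def2-SVP in the gas phase. The two sides show a -29.4 kcal/mol reaction energy in electronic energy between the separate, relaxed molecules of the two sides at ωB97M-V/def2-TZVP//B3LYP-D3(BJ)/def2-SVP in the gas phase. The blind forecast of -20.0 kcal/mol for the reaction energy in electronic energy between the separate, relaxed molecules of the two sides at ωB97M-V/def2-TZVP//B3LYP-D3(BJ)/def2-SVP in the gas phase turned out 9.4 kcal/mol too high.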